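`CC(=O)[CH:3]=[N+:6]=[N-:5].COC(=O)C[C:4]#[CH:9]>>COC(=O)C[C:4]1=[CH:9][N:5]=[N:6][C@H:3]1C(C)=O`

`C[CH:3]=[N+:6]=[N-:5].COC(=O)C[C:4]#[CH:9]>>COC(=O)C[C:4]1=[CH:9][N:5]=[N:6][C@@H:3]1C`

Each of the two reactions drawn here, read from left to right, is a 1,3-dipolar cycloaddition of a diazo compound to an alkyne.

A single group separates the two reactions: C3 of the diazo compound carries an acetyl group in the acetyl member and a methyl group in the methyl member. This group sits directly on a reacting atom, the carbon that gains a new bond. The diazo compound is diazoacetone in the acetyl member and diazoethane in the methyl member. In each, C3 also bears one hydrogen and is joined by a double bond to the central nitrogen N6, which is joined in turn to the terminal nitrogen N5; N6 carries a formal positive charge and N5 a formal negative charge. Both members share one alkyne partner, a methyl ester whose methylene group is attached to C4 of the triple bond C4-C9, and C9 is the terminal carbon, bearing hydrogen. In both reactions the new bonds C3-C4 and N5-C9 form, and no bond breaks. C3-N6 drops to a single bond, and C4-C9 drops to a double bond. Each product is a five-membered ring of C3, C4, C9, N5 and N6 with no formal charges, in which C4-C9 and N6-N5 are drawn as double bonds. C3 is a tetrahedral ring carbon bearing hydrogen and the varied group, and the ester side chain stays on C4.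

No lower barrier is named where the two lie within 1.0 kcal/mol; the geometries come from B3LYP-D3(BJ)/def2-SVP for both levels; either member's barrier starts from the separated molecules; all barriers here are electronic energies in the gas phase. At B3LYP/def2-SVP the barrier is 19.3 kcal/mol for the acetyl member and 16.7 kcal/mol for the methyl member; the methyl member's is the lower by 2.6 kcal/mol. At B3LYP-D3(BJ)/def2-SVP the calculation gives 10.8 kcal/mol for the acetyl member and 9.4 kcal/mol for the methyl member; the methyl member's is the lower by 1.4 kcal/mol. With the change of level the acetyl member's barrier moves by -8.5 kcal/mol and the methyl member's by -7.3 kcal/mol: the gap (the methyl member's barrier less the acetyl member's) goes from -2.6 kcal/mol to -1.4 kcal/mol and so moves by 1.2 kcal/mol. Taking the counted pairs of the class together, 327 pairs of 313 reactions, 6.9 kcal/mol is the median size of a barrier's move and 0.7 kcal/mol that of a gap's; eight of ten gaps move by 1.8 kcal/mol or less; where the gap is called at B3LYP/def2-SVP, in 238 pairs, the order holds at B3LYP-D3(BJ)/def2-SVP in 184, turns in 11 and is too close to call in 43; the count holds this pair too. Should a further pair of this class come up, take the gap at B3LYP/def2-SVP as the estimate of the gap at B3LYP-D3(BJ)/def2-SVP, usually to within 1.8 kcal/mol; a barrier by itself moves by 6.9 kcal/mol in the median, at least twice as far as a gap (0.7 kcal/mol); these numbers are on the change of level alone, not on how true either level is. The gap of this pair moves by 1.2 kcal/mol, which lies within the 1.8 kcal/mol of eight in ten; and the order stands: the lower barrier is the methyl member's at B3LYP/def2-SVP and at B3LYP-D3(BJ)/def2-SVP.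

How often such an estimate holds was counted on some computed cases of the class; for further cases it may hold less often.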